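The bonds to make and break can be read from the labels of `C[S:9][O:3][CH2:5][C:8]#[C:4]c1c(F)c(F)c(F)c(F)c1F>>C[S@@:9](=[O:3])[C:4](c1c(F)c(F)c(F)c(F)c1F)=[C:8]=[CH2:5]`: C4-S9 has to be made and C5-O3 has to be broken. As drawn, from left to right, this step is a [2,3]-sigmatropic rearrangement of a propargylic sulfenate to an allenyl sulfoxide.

The reactant is an open chain. S9 carries a methyl group and a single bond to O3. O3 is joined to C5, a methylene carbon with two hydrogens, and C5 is joined to C8. C8 and C4 are the two ends of the carbon-carbon triple bond. C4 carries the aromatic ring, a benzene ring with a fluorine on each of its five free positions. The sulfur stands at one end of the chain and the ring-bearing alkyne carbon at the other, and these two atoms are the partners in the new bond.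

C5-O3 breaks, and O3 stays on S9 as the one bond left to that oxygen. O3-S9 rises to a double bond. C8-C5 rises to a double bond as well. C4-C8, a triple bond in the reactant, is a double bond in the product. At the saddle point the reacting atoms S9, O3, C5, C8 and C4 form a ring of five atoms.

New in the product are the sulfoxide and the allene. S9 now bears the methyl group, the doubly bonded O3 and C4, and it is drawn with a defined configuration. C4 bears the sulfur, the aromatic ring and its double bond to C8, and C5 is a methylene end.

The geometries come from B3LYP-D3(BJ)/def2-SVP; the barriers, electronic energies in the gas phase, count from the reactant at its lowest located minimum. Between B3LYP-D3(BJ)/def2-SVP and ωB97M-V/def2-TZVP this step's barrier moves by +1.1 kcal/mol: from 22.6 kcal/mol to 23.7 kcal/mol. That move has a median of +1.4 kcal/mol in its class (65 steps computed alike) and runs from 0.0 kcal/mol to +2.8 kcal/mol in eight of ten: this step lies inside that span. Add the class's median to a barrier at B3LYP-D3(BJ)/def2-SVP: in eight of ten or more of these steps the sum lay within 1.4 kcal/mol of the barrier at ωB97M-V/def2-TZVP; on a next step of the class allow for as much. This step's own sum, 24.0 kcal/mol, misses its barrier at ωB97M-V/def2-TZVP by 0.3 kcal/mol: within the allowance; without the median added the miss is 1.1 kcal/mol; this step is one of the 65 steps counted.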